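`C=[C:5](C)[C:1](=O)[NH:7]C(N)O`

Start from the ring of the reacting atoms at the saddle point, four atoms, C5, C1, N7 and H7, in this reaction: `C=[C:5](C)[C:1](=O)[NH:7]C(N)O>>NC(O)[N:7]=[C:1]=O.C=[CH:5]C`. Sorted by what happens to the bonds, this step stands with steps that start from one molecule, from two public data sets, recomputed at one level, in which likewise a carbon-hydrogen bond forms, a carbon-carbon bond breaks, a hydrogen-nitrogen bond breaks and a carbon-nitrogen single bond becomes a double bond. Membership goes by the changing bonds and by which of them share an atom, not by what else the molecule bears; the largest member has 9 non-hydrogen atoms.

The reactant, `C=[C:5](C)[C:1](=O)[NH:7]C(N)O`, is a secondary amide with an alkene carbon on its acyl side. C1 is the carbonyl carbon, and besides its oxygen it bears C5 and N7. C5 is that alkene carbon: a double bond joins it to a methylene end, and it also carries a methyl group. N7 bears H7 and a third substituent, a carbon that holds an amino group and a hydroxyl group. One bond forms and two break, all in the same step: C5-H7 forms, and N7-H7 and C1-C5 break. N7-C1 rises to a double bond. The step ends in two molecules. One is `NC(O)[N:7]=[C:1]=O`, an isocyanate, in which C1 now bears double bonds to N7 and to its oxygen. The other is propene, `C=[CH:5]C`, in which C5 holds the former H7 where it held C1.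

One level throughout, B3LYP-D3(BJ)/def2-SVP, gas phase, geometries and harmonic frequencies included; in this class one molecule passes through the saddle point; each barrier is taken from the minimum at the reactant end of the path. Vibrations keep half a quantum each even at absolute zero: the zero-point energy; its change on the way to the saddle point goes into the barrier. A correction of -5.1 kcal/mol leads from this step's barrier of 77.6 kcal/mol in electronic energy to 72.5 kcal/mol with zero-point energy. -5.1 kcal/mol is the median correction over 163 of the class's steps, and -6.6 kcal/mol to -3.5 kcal/mol holds four in five of them; the step told here lies inside that range. A margin of 1.6 kcal/mol around the electronic barrier less 5.1 kcal/mol took in at least four in five of these steps: keep it for a further step. Here: 72.5 kcal/mol with the median correction, 72.5 kcal/mol by the calculation: 0.0 kcal/mol apart, inside the margin.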